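`COC(=O)[C:9]#[N+:8][N-:2]C.C[C:7](c1cccs1)=[O:3]`

Taking C9-O3 and N2-C7 as the bonds to be made, what has to be broken in `COC(=O)[C:9]#[N+:8][N-:2]C.C[C:7](c1cccs1)=[O:3]>>COC(=O)[C:9]1=[N:8][N:2](C)[C@:7](C)(c2cccs2)[O:3]1`, and what stands at the reacting atoms?

The step drawn here, read from left to right, is a 1,3-dipolar cycloaddition of a nitrile imine to a carbonyl group.

No bond breaks outright. O3-C7 drops to a single bond, and C9-N8 is drawn triple on the left and double on the right.

The nitrile imine on the left is an open chain of C9, N8 and N2. C9 is triple-bonded to N8, N8 carries the formal positive charge and is singly bonded to N2, and N2 carries the formal negative charge. C9 bears a methyl ester group through the ester's carbonyl carbon, and N2 bears a methyl group.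

The second molecule on the left is a ketone. Its carbonyl carbon C7, double-bonded to O3, bears a methyl group and a thiophene ring, joined through the ring carbon next to sulfur.

The right side is one neutral molecule, with a five-membered ring running C9, N8, N2, C7, O3. C9-O3 joins the carbon end of the chain to the carbonyl oxygen, and N2-C7 joins its nitrogen end to the carbonyl carbon. O3 ends as the ring oxygen between C9 and C7. N2 ends with three single bonds: to N8, to its methyl group and to C7. C7 has four different neighbours, namely O3, N2, the methyl group and the thiophene ring, and is a stereocentre, drawn as one configuration.

By reaction energy is meant the difference between the separate, relaxed molecules of the two sides; the energies are electronic, in the gas phase; the geometries come from B3LYP-D3(BJ)/def2-SVP and stay the same at both levels.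

This step's reaction energy reads -44.0 kcal/mol at B3LYP-D3(BJ)/def2-SVP and -49.4 kcal/mol at ωB97M-V/def2-TZVP: a shift of -5.4 kcal/mol.

Within the class, over 80 counted steps, the shift has a median of -6.0 kcal/mol, eight of ten from -7.6 kcal/mol to -5.0 kcal/mol; this step, not one of those counted, lies inside that span.

For a further step in this class, its reaction energy at B3LYP-D3(BJ)/def2-SVP less 6.0 kcal/mol stands for the one at ωB97M-V/def2-TZVP, usually to within 1.6 kcal/mol, as far as that span reaches from the median; what the margin covers is the shift's spread among the counted steps, not the error of either level.

Worked on this step, -44.0 kcal/mol less 6.0 kcal/mol makes -50.0 kcal/mol; at ωB97M-V/def2-TZVP the calculation gives -49.4 kcal/mol, a gap of 0.6 kcal/mol, inside the margin; taken over unchanged, the value at B3LYP-D3(BJ)/def2-SVP would lie 5.4 kcal/mol from the one at ωB97M-V/def2-TZVP.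

How often such an estimate holds was counted on some computed cases of the class; for further cases it may hold less often.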